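The ring of atoms in which the bonds change comes straight out of the reaction as drawn: `C[CH:1]=[N+:5]=[N-:6].C[C:4](C)=[CH:7]C1CC1>>C[C@H:1]1[N:5]=[N:6][C@H:7](C2CC2)[C:4]1(C)C`. The diazo compound brings C1, which carries a methyl group and a hydrogen, then N5 and N6. The alkene brings C4, which carries two methyl groups, and C7, which carries a hydrogen and the cyclopropyl group. At the saddle point these reacting atoms form a ring of five atoms. Two bonds form: C1-C4 and N6-C7. C4-C7 drops to a single bond, and C1-N5 drops to a single bond. The product carries the cyclopropyl group on C7 and both methyl groups of the alkene on C4.

As drawn, from left to right, this step is a 1,3-dipolar cycloaddition of a diazo compound to an alkene.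

As a synthetic chemist, I want to know which level stands behind a computed barrier. The saddle point and the minima on both sides were optimised at B3LYP-D3(BJ)/def2-SVP, and every other level here is a single point on those structures. What barrier does each other level give for this one saddle point? In which direction does each differ from the level of the optimisation, and by how much? What reaction energy goes with each level?

The level is B3LYP-D3(BJ)/def2-SVP in the gas phase, the energies are given in electronic energy and a barrier is counted from the separated molecules, unless something else is named.

Take the basis set first, with the functional kept. Here, going from B3LYP-D3(BJ)/def2-SVP to B3LYP-D3(BJ)/def2-TZVP//B3LYP-D3(BJ)/def2-SVP, in electronic energy in the gas phase, raises the barrier, counted from the separated molecules, by 2.7 kcal/mol. Now the basis set stays and another functional comes in. In this case, going from B3LYP-D3(BJ)/def2-SVP to PBE0-D3(BJ)/def2-SVP//B3LYP-D3(BJ)/def2-SVP, in electronic energy in the gas phase, moves the barrier, counted from the separated molecules, by 0.1 kcal/mol: the two values count as about the same. The remaining level differs from the level of the optimisation in both functional and basis set. For that pair, going from B3LYP-D3(BJ)/def2-SVP to ωB97X-D/def2-TZVP//B3LYP-D3(BJ)/def2-SVP, in electronic energy in the gas phase, raises the barrier, counted from the separated molecules, by 5.7 kcal/mol.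

Now the barriers themselves, in the same order of levels, starting from the level of the optimisation. Keeping the structures of the saddle point and of the minima on both sides as B3LYP-D3(BJ)/def2-SVP gave them, the barrier in electronic energy above the separated molecules in the gas phase is 15.4 kcal/mol at B3LYP-D3(BJ)/def2-SVP, 18.1 kcal/mol at B3LYP-D3(BJ)/def2-TZVP, 15.3 kcal/mol at PBE0-D3(BJ)/def2-SVP and 21.1 kcal/mol at ωB97X-D/def2-TZVP.

The reaction energies cover the whole conversion of the diazo compound and the alkene into the product. The level of the optimisation comes with a reaction energy of -32.3 kcal/mol at B3LYP-D3(BJ)/def2-SVP in the gas phase, in electronic energy, between the separate, relaxed molecules of the two sides. The next single point brings a reaction energy of -27.1 kcal/mol at B3LYP-D3(BJ)/def2-TZVP//B3LYP-D3(BJ)/def2-SVP in the gas phase, in electronic energy, between the separate, relaxed molecules of the two sides. The one after that brings a reaction energy of -40.1 kcal/mol at PBE0-D3(BJ)/def2-SVP//B3LYP-D3(BJ)/def2-SVP in the gas phase, in electronic energy, between the separate, relaxed molecules of the two sides. The series ends with a reaction energy of -36.0 kcal/mol at ωB97X-D/def2-TZVP//B3LYP-D3(BJ)/def2-SVP in the gas phase, in electronic energy, between the separate, relaxed molecules of the two sides.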